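Start with what the drawing shows at the reacting atoms: `Cl[C:2]#[N+:8][O-:5].CC(=O)OC[CH:9]=[C:3](C)C>>CC(=O)OC[C@@H:9]1[C:2](Cl)=[N:8][O:5][C:3]1(C)C`. As drawn, from left to right, this step is a 1,3-dipolar cycloaddition of a nitrile oxide to an alkene.

The nitrile oxide, `Cl[C:2]#[N+:8][O-:5]`, is a chain of three atoms: C2, N8 and O5. C2 carries a chlorine as its one substituent and is joined to N8 by a triple bond. N8 bears the formal positive charge and O5 the formal negative charge, and N8 is the sole neighbour of O5. The alkene, `CC(=O)OC[CH:9]=[C:3](C)C`, has its double bond between C9 and C3. C3 carries two methyl groups and no hydrogen. C9 carries one hydrogen and a methylene group, and that methylene group holds the oxygen of an acetate ester. None of the atoms of the ester group bears a label, and none of its bonds changes.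

Two bonds form. The new bond C2-C9 joins the chlorine-bearing carbon to the alkene carbon that bears the hydrogen. The new bond O5-C3 joins the oxygen to the alkene carbon that bears the two methyl groups. C2-N8 drops from a triple to a double bond. C9-C3 drops to a single bond. No atom leaves, and the formal charges on N8 and O5 are gone.

The product, `CC(=O)OC[C@@H:9]1[C:2](Cl)=[N:8][O:5][C:3]1(C)C`, has a new ring of five atoms, running through C2, N8, O5, C3 and C9. C2 keeps its chlorine, and C9 now bears four different groups and is drawn with one configuration.

Both barriers are electronic energies in the gas phase, counted from the separated molecules, on geometries from B3LYP-D3(BJ)/def2-SVP. The barrier of this step: 4.2 kcal/mol at B3LYP-D3(BJ)/def2-SVP; 7.4 kcal/mol at B3LYP-D3(BJ)/def2-TZVP; the move, +3.2 kcal/mol. The class's own record, 1,453 steps computed alike: a median move of +2.9 kcal/mol, eight of ten from +2.1 kcal/mol to +4.0 kcal/mol: this step lies inside that span. A next step of this class computed alike: its barrier at B3LYP-D3(BJ)/def2-SVP plus the class's median, give or take 1.1 kcal/mol, is what to expect at B3LYP-D3(BJ)/def2-TZVP: it held in eight of ten or more of these steps. This step's own sum, 7.1 kcal/mol, misses its barrier at B3LYP-D3(BJ)/def2-TZVP by 0.3 kcal/mol: within the allowance.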